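The one change sits on the alkene. In the trifluoromethoxy member it is `C/[CH:2]=[CH:4]\OC(F)(F)F`, with that group on C4. In the trifluoromethyl member it is `C/[CH:2]=[CH:4]\C(F)(F)F`, with its group on the very same carbon. The other reactant stays `C=C/C=[N+](\[CH2-])C` in both, and C2 carries its methyl in both.

I write out the trifluoromethoxy member as drawn: `C=C/[CH:3]=[N+:6](/C)[CH2-:5].C/[CH:2]=[CH:4]\OC(F)(F)F>>C=C[C@@H:3]1[N:6](C)[CH2:5][C@@H:2](C)[C@H:4]1OC(F)(F)F`. Two bonds form, C3-C4 and C5-C2, and a ring of five atoms closes. C3-N6 and C4-C2 each drop to a single bond. I place the group now. C4 is one end of the new C3-C4 bond, so the group stands directly on a reacting atom. C2 is the neighbour of C4, so C5-C2 lies one atom away from the change.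

I have three questions. What does the swap do to the barrier? What happens at C3-C4, and what at C5-C2? Where does each step end?

I fix the convention for energies now: unless the sentence names something else, read every energy as electronic energy at ωB97M-V/def2-TZVP on geometries from B3LYP-D3(BJ)/def2-SVP in the gas phase and every barrier as measured from the separated molecules. Now the swap itself: in the calculation, from the trifluoromethoxy member to the trifluoromethyl member the barrier in electronic energy above the separated molecules at ωB97M-V/def2-TZVP//B3LYP-D3(BJ)/def2-SVP in the gas phase goes down by 5.1 kcal/mol, from 3.0 kcal/mol to -2.1 kcal/mol. I look at the method behind the geometries too, and there the barrier in electronic energy above the separated molecules at B3LYP-D3(BJ)/def2-SVP in the gas phase for the trifluoromethoxy member, 0.2 kcal/mol, is higher than that for the trifluoromethyl member, -6.2 kcal/mol.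

On to the transition states, both of them endo. The bond orders are of Wiberg's kind, in the IAO basis, at B3LYP-D3(BJ)/def2-SVP. Where on the path do they sit? The transition state is early in both members.

I start at C4, the carbon that carries the group. How long is C3-C4 in each member? C3-C4 at the transition state of the trifluoromethoxy member, 2.45 Å, is shorter than that bond at the transition state of the trifluoromethyl member, 2.58 Å. And how far has that bond come? The share of its change in bond order that C3-C4 has made at the transition state of the trifluoromethoxy member, 24%, is larger than that at the transition state of the trifluoromethyl member, 18%.

Now the bond one atom off. The two members are about the same in the C5-C2 distance and the share of its change in bond order that C5-C2 has made, all at the transition state.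

I set the two new bonds side by side inside each member. C3-C4 at the transition state of the trifluoromethoxy member, 2.45 Å, is longer than C5-C2, 2.30 Å, and C3-C4 at the transition state of the trifluoromethyl member, 2.58 Å, is longer than C5-C2, 2.32 Å.

I follow each step to its end, `C=C[C@H]1[C@H](OC(F)(F)F)[C@H](C)CN1C` for one member and `C=C[C@@H]1[C@@H](C(F)(F)F)[C@@H](C)CN1C` for the other. The reaction energy in electronic energy between the separate, relaxed molecules of the two sides at ωB97M-V/def2-TZVP//B3LYP-D3(BJ)/def2-SVP in the gas phase for the trifluoromethoxy member, -69.6 kcal/mol, is higher than that for the trifluoromethyl member, -70.7 kcal/mol.

Does the C3-C4 distance go along with the barrier here?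

In this pair the lower barrier in electronic energy above the separated molecules at ωB97M-V/def2-TZVP//B3LYP-D3(BJ)/def2-SVP in the gas phase goes with the longer C3-C4 distance at the transition state.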